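The bonds to be made in `C[Si](C)(C)[c:4]1nc[cH:3][n:2][n:9]1.Br[C:8]#[CH:6]>>C[Si](C)(C)[c:4]1nc[cH:3][c:8](Br)[cH:6]1.[N:2]#[N:9]` are C4-C6 and C3-C8, and the bonds to be broken are C4-N9 and N2-C3. The step drawn here, read from left to right, is a Diels-Alder reaction of a triazine or pyridazine with an alkyne in which dinitrogen leaves in the same kinetic step. From the saddle point the path followed at this level leads down to the aromatic ring and dinitrogen and passes the bicyclic adduct's geometry without stopping at a minimum. The triazine is a six-membered ring of three nitrogen and three carbon atoms, in which N2 and N9 are neighbours. C4 stands between N9 and the remaining ring nitrogen and bears a trimethylsilyl group. C3 stands next to N2 and bears a hydrogen. Between C3 and C4 lie the N2-N9 unit on one side of the ring, and the remaining nitrogen and a ring carbon on the other. The alkyne is bromoethyne, with bromine on C8 and hydrogen on C6. C6 attaches to the silyl-bearing C4, and the bromine-bearing C8 attaches to C3. N2 and N9 leave the ring as dinitrogen, with a triple bond between them. The new six-membered ring is a pyridine that holds C6-C8 as a ring bond, with bromine on C8, hydrogen on C6, and the trimethylsilyl group on C4 beside the ring nitrogen. Counted from the separated molecules: electronic energies, gas phase, geometries from B3LYP-D3(BJ)/def2-SVP throughout. +4.4 kcal/mol: by so much this step's barrier moves from B3LYP-D3(BJ)/def2-SVP, 18.9 kcal/mol, to ωB97M-V/def2-TZVP, 23.3 kcal/mol. In its class 296 steps are computed alike, median move +4.1 kcal/mol; the middle eight tenths reach from +3.0 kcal/mol to +6.4 kcal/mol: this step lies inside that span. For a next step computed alike, put the ωB97M-V/def2-TZVP barrier at the B3LYP-D3(BJ)/def2-SVP barrier plus the class's median, allowance 2.3 kcal/mol: the sum lay that near in eight of ten or more of the steps counted. This step's own barriers, 18.9 kcal/mol at B3LYP-D3(BJ)/def2-SVP and 23.3 kcal/mol at ωB97M-V/def2-TZVP, differ by 4.4 kcal/mol; the sum comes to 23.0 kcal/mol with the median, 0.3 kcal/mol away: within the allowance. This step is itself among the 296 steps counted.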